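`C[N:5]1[C:4](=[O:1])[C:3](=[O:7])[CH:8]=[C:2]1c1cccc(C#N)c1`

A: The forecaster's first thought was that C4 would be the atom to watch.

B: Show me the step.

A: Here it is: `C[N:5]1[C:4](=[O:1])[C:3](=[O:7])[CH:8]=[C:2]1c1cccc(C#N)c1>>C/[N:5]=[C:2](\c1cccc(C#N)c1)[CH:8]=[C:3]=[O:7].[C-:4]#[O+:1]`. As drawn, from left to right, this step is a loss of carbon monoxide from a pyrrole-2,3-dione to an imidoylketene.

B: What can be read off the drawing?

A: The ring has five atoms: N5, C4, C3, C8 and C2. C4 and C3 are both carbonyl carbons. N5 carries the methyl group, and C2 carries the aryl group with its cyano substituent. N5-C4 and C4-C3 break, and C4 leaves with O1.

B: What did the forecaster make of C4-C3?

A: The forecaster reasoned that C4-C3 would be a weak link between two carbonyl carbons, with no donation to stabilise it. It expected that bond to be long at the transition state.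

B: And N5-C4?

A: The forecaster thought of it as an amide bond strengthened by donation from the nitrogen lone pair. It expected only a slight stretch there, since the nitrogen should trade that donation for the imine double bond to C2 only late in the motion.

B: What did that mean for the transition state as a whole?

A: The forecaster concluded that one bond would be largely broken while the other would be only starting to go. It judged that the transition state would be central overall.

B: And the barrier?

A: The forecaster judged it from the weak link between the carbonyl carbons and the conjugated aryl product.

B: Now the calculation, with N5-C4.

A: The optimised structures have an N5-C4 distance of 1.40 Å at the reactant end of the path and an N5-C4 distance of 2.09 Å at the transition state. The forecast of 1.58 Å for N5-C4 is 0.51 Å shorter than the calculated value.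

B: The other ring bond?

A: Here the calculation shows a C4-C3 distance of 1.57 Å at the reactant end of the path and a C4-C3 distance of 2.27 Å at the transition state. The forecast of 2.15 Å for C4-C3 is 0.12 Å shorter than the calculated value and counts as a hit.

B: What moves in the motion across the saddle point?

A: The computed mode has a single imaginary frequency of 217i cm-1. Of the stretching of the two breaking bonds in the imaginary mode, C4-C3 makes up 62%.

B: How far have the bonds come in their orders?

A: The bond orders are of Wiberg's kind, in the IAO basis and the charges are IAO charges, at B3LYP-D3(BJ)/def2-SVP. The saddle point has a bond order of 0.32 for N5-C4 at the transition state and a bond order of 0.24 for C4-C3. N5-C4 has covered 73% of the way to its product bond order, and C4-C3 has covered 72% of the way to its product bond order. The two breaking bonds have made 73% of their change in bond order on average.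

B: And the chain that stays behind?

A: In the same structure the calculation has a bond order of 1.67 for N5-C2, a bond order of 1.50 for C3-C8 and a bond order of 1.15 for C8-C2.

B: What about the departing carbon?

A: Its charges are a charge of 0.38 e on C4 at the reactant end of the path and a charge of 0.18 e on C4 at the transition state.

B: So what is the look of the saddle point?

A: The two breaking bonds come with a synchronicity of 1.00 at the transition state. The forecast that one bond would be largely broken while the other was only starting to go does not hold: they have gone about equally far. The blind forecast that the transition state would be central does not hold: this is a late transition state. The path has a single stage.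

B: Then the energies.

A: The level is B3LYP-D3(BJ)/def2-TZVP//B3LYP-D3(BJ)/def2-SVP in the gas phase and the energies are given in free energy (low modes after Grimme, 1 M), unless something else is named; a barrier is counted from the minimum at the reactant end of the path. Between the two ends, the calculation arrives at a reaction energy in free energy (low modes after Grimme, 1 M) between the minima at the two ends of the path at B3LYP-D3(BJ)/def2-TZVP//B3LYP-D3(BJ)/def2-SVP in the gas phase that comes to 22.4 kcal/mol.

B: And the climb to the saddle point?

A: The computed profile carries a 35.4 kcal/mol barrier in free energy (low modes after Grimme, 1 M) above the minimum at the reactant end of the path at B3LYP-D3(BJ)/def2-TZVP//B3LYP-D3(BJ)/def2-SVP in the gas phase. The blind forecast of 33.0 kcal/mol for the barrier in free energy (low modes after Grimme, 1 M) above the minimum at the reactant end of the path at B3LYP-D3(BJ)/def2-TZVP//B3LYP-D3(BJ)/def2-SVP in the gas phase lies 2.4 kcal/mol under the calculated value.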